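What does it take to pull this four-membered ring open? Here is the step as drawn: `C[C:6]1(C)[O:4][CH:3]=[C:1]1c1ccc(C(F)(F)F)cc1>>C[C:6](C)=[C:1](c1ccc(C(F)(F)F)cc1)[CH:3]=[O:4]`. As drawn, from left to right, this step is a four-electron ring opening of a 2H-oxete.

Start with the ring in the reactant: C6, O4, C3 and C1, four atoms in all. C6 carries two methyl groups, C3 carries one hydrogen, and C1 carries a phenyl ring with a trifluoromethyl group at its para position. Which bond has to break? Just one, O4-C6. What has to happen around it? Reading the two drawings, you see that O4-C3 rises to a double bond, C1-C6 rises to a double bond, and C3-C1 drops to a single bond. So three questions are open. How long is the breaking bond at the saddle point? How far has each bond moved there? And where does the charge go?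

The calculation starts from an O4-C6 distance of 1.50 Å at the reactant end of the path and arrives at an O4-C6 distance of 2.09 Å at the transition state. To follow the bonds you need a convention: charges are IAO charges and bond orders are Wiberg bond orders in the IAO basis, at B3LYP-D3(BJ)/def2-SVP. The bond that breaks shows O4-C6 with a bond order of 0.40 at the transition state, and O4-C6 has covered 59% of the way to its product bond order. The other three ring bonds show O4-C3 with a bond order of 1.44, C1-C6 with a bond order of 1.14 and C3-C1 with a bond order of 1.40.

Now the charge. Compare O4 with a charge of -0.36 e at the reactant end of the path with O4 with a charge of -0.45 e at the transition state. At the other end of that bond, compare C6 with a charge of 0.26 e at the reactant end of the path with C6 with a charge of 0.27 e at the transition state.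

And the place on the path? The saddle point is central, and along the path the bonds change in one stage.

Now the cost of the whole step. Unless something else is named, an energy here is an electronic energy at ωB97M-V/def2-TZVP on geometries from B3LYP-D3(BJ)/def2-SVP in the gas phase, and a barrier is counted from the minimum at the reactant end of the path. Opening the ring takes a 27.9 kcal/mol barrier in electronic energy above the minimum at the reactant end of the path at ωB97M-V/def2-TZVP//B3LYP-D3(BJ)/def2-SVP in the gas phase. And where does the step end? It comes out with a reaction energy of -16.1 kcal/mol in electronic energy between the minima at the two ends of the path at ωB97M-V/def2-TZVP//B3LYP-D3(BJ)/def2-SVP in the gas phase.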